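Start with the amine borane. In `[BH3-:8][NH3+:3]`, B8 and N3 are bonded to each other. B8 carries H8 and two other hydrogens and bears the formal minus charge, while N3 carries H3 and two other hydrogens and bears the formal plus charge.

The other molecule is `C/[N:5]=[CH:1]/CC(F)(F)F`. N5 has a methyl group on it. C1 is joined to N5 by a double bond and carries one hydrogen and a methylene group, and that methylene group bears the trifluoromethyl group. H3 and H8 both start on the amine borane.

Written as one line, the reaction is `[BH3-:8][NH3+:3].C/[N:5]=[CH:1]/CC(F)(F)F>>[BH2:8][NH2:3].C[NH:5][CH2:1]CC(F)(F)F`. As drawn, from left to right, this step is a transfer of two hydrogens from an amine borane to an imine.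

Two bonds form and two break. H3 leaves N3 and ends on N5: H3-N3 breaks and H3-N5 forms. H8 leaves B8 and ends on C1: B8-H8 breaks and H8-C1 forms. C1-N5 drops to a single bond. The methyl group stays on N5, and C1 now carries the former H8 as its second hydrogen. The new amine is `CNCCC(F)(F)F`. The molecule left behind is `[BH2:8][NH2:3]`, with B8 and N3 still bonded and each keeping its two other hydrogens.

The numbers need a footing before the path can be followed. Unless the sentence names something else, read every energy as electronic energy at B3LYP-D3(BJ)/def2-SVP in the gas phase and every barrier as measured from the complex of the two partners. Charges are IAO charges and bond orders are Wiberg bond orders in the IAO basis.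

Take the two hydrogens that change places: H3 with N3 and N5, H8 with B8 and C1. 5% into the stretch of the path in which the bonds change, the electronic energy at B3LYP-D3(BJ)/def2-SVP in the gas phase stands at 11.4 kcal/mol above the complex of the two partners; H3-N5 is 1.68 Å long (bond order 0.15), H8-C1 is 2.03 Å long (0.06), H3-N3 is 1.06 Å long (0.76), B8-H8 is 1.23 Å long (0.90).

Where does the transition state lie? The transition state is reached at 39% of the stretch of the path in which the bonds change.

What do the same four bonds look like at that point? 39% into the stretch of the path in which the bonds change, the electronic energy at B3LYP-D3(BJ)/def2-SVP in the gas phase stands at 19.1 kcal/mol above the complex of the two partners; H3-N5 is 1.33 Å long (bond order 0.41), H8-C1 is 1.57 Å long (0.30), H3-N3 is 1.26 Å long (0.49), B8-H8 is 1.34 Å long (0.63).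

How far have the bond changes come at the transition state? Judged by how far the bond changes have come at the transition state, 36% on average (under 40% early, over 60% late), the transition state is early; the per cent of the stretch says where it lies on the way, which is another measure. Along the path the bonds change in one stage.

How high is the transition state? The calculation finds a barrier that comes to 19.1 kcal/mol in electronic energy above the complex of the two partners at B3LYP-D3(BJ)/def2-SVP in the gas phase. Beside it stands a barrier that comes to 23.1 kcal/mol in electronic energy above the complex of the two partners at ωB97M-V/def2-TZVP//B3LYP-D3(BJ)/def2-SVP in the gas phase.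

Turn now to the product side of the transition state. Further along the stretch, what is left of H3-N3 and B8-H8, and where do H3-N5 and H8-C1 stand? 97% into the stretch of the path in which the bonds change, the electronic energy at B3LYP-D3(BJ)/def2-SVP in the gas phase stands at 12.6 kcal/mol below the complex of the two partners; H3-N5 is 1.02 Å long (bond order 0.88), H8-C1 is 1.12 Å long (0.86), H3-N3 is 2.08 Å long (0.03), B8-H8 is 1.95 Å long (0.06).

At 97% of that stretch the path is not yet at its end: the energy there lies 10.4 kcal/mol above the minimum at the product end of the path. This step comes with a reaction energy that comes to -23.0 kcal/mol in electronic energy between the minima at the two ends of the path at B3LYP-D3(BJ)/def2-SVP in the gas phase.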